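`c1cccc(c1)-c1nn(C(C)(C)C)c2c1c(N(C([CH:3]=[CH2:1])=O)C(C=C)=O)ncn2.[C:9](F)(F)F`

How close does the radical carbon C9 stand to the alkene at the transition state? The step as drawn is `c1cccc(c1)-c1nn(C(C)(C)C)c2c1c(N(C([CH:3]=[CH2:1])=O)C(C=C)=O)ncn2.[C:9](F)(F)F>>c12n(C(C)(C)C)nc(c2c(ncn1)N(C(=O)C=C)C([CH:3][CH2:1][C:9](F)(F)F)=O)-c1ccccc1`. In kind, the step is an attack of a carbon radical on the methylene carbon of an alkene that bears a carbonyl group.

The substrate has two identical arms on one nitrogen, each a carbonyl group carrying a terminal alkene. That nitrogen also bears a six-membered ring fused to a five-membered ring, and the five-membered ring carries a phenyl group and a tert-butyl group. One arm takes part as drawn, and the other appears unchanged in the product. In the reacting arm, C1 is the methylene end and C3 is the alkene carbon joined to the carbonyl group. The trifluoromethyl radical brings C9, which carries three fluorines. The new bond is C1-C9, and C1-C3 drops to a single bond. No bond breaks as drawn. In the product, C3 is the radical centre, beside the carbonyl group.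

How long is the forming bond at the saddle point, and how far has the alkene bond stretched there? The optimised structures give C1-C9 measuring 2.53 Å at the transition state, against a C1-C9 distance of 1.51 Å at the path's end. For the alkene bond, the calculation sets a C1-C3 distance of 1.33 Å at the start of the path beside a C1-C3 distance of 1.34 Å in the transition structure and a C1-C3 distance of 1.48 Å at the product end.

How high is the barrier, and what is the reaction energy? Both geometries and energies stem from OrbMol v2, a neural network potential. For the energies that follow, values are gas-phase free energy (low modes after Grimme, 1 atm and 298 K), counted from the complex of both partners. The step comes out with a barrier of 3.0 kcal/mol. The same step has a reaction energy that comes to -40.4 kcal/mol between the path's two minima. The barrier counts from a single conformer and arrangement of the partners, and a lower one may exist. The potential was trained to match ωB97M-V with def2-TZVPD.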